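Read from left to right, `C/[N+:2]([CH2-:5])=[CH:3]/C#N.C1[CH:6]=[CH:4]1>>C[N:2]1[CH2:5][C@H:4]2C[C@H:6]2[C@@H:3]1C#N` carries these groups at its reacting atoms: on N2 a methyl group, on C3 a cyano group and one hydrogen, on C5 two hydrogens. In the other partner, C4 and C6 each bear one hydrogen, and a methylene carbon bridges them. The azomethine ylide `[CH2-:5]/[N+:2](C)=[CH:3]\C#N` is drawn with a formal positive charge on N2 and a formal negative charge on C5, and with a double bond from N2 to C3. The cyano group therefore stands directly on one end of the unit C5, N2, C3, while the other end is an unsubstituted methylene carbon. The alkene `[CH:4]1=[CH:6]C1` is cyclopropene, a three-membered ring of carbon atoms with one double bond. Its two alkene carbons, C4 and C6, are alike in their substituents as drawn. As drawn, from left to right, this step is a 1,3-dipolar cycloaddition of an azomethine ylide to an alkene.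

The ends of the ylide are C3 and C5, and the alkene offers C4 and C6. C3-C6 forms, joining the carbon that bears the cyano group to C6. C5-C4 forms in the same step, joining the methylene end to C4. C6-C4 drops to a single bond. Every atom of both partners reappears in the product `C[N:2]1[CH2:5][C@H:4]2C[C@H:6]2[C@@H:3]1C#N`. That product holds a five-membered ring and a three-membered ring, and the two rings share one carbon-carbon bond. The nitrogen ring runs from N2 through C5, C4, C6 and C3 back to N2. The methylene carbon of the alkene remains bonded to C4 and C6, and it completes the three-membered ring. N2 is drawn neutral in the product, with single bonds to its methyl group, to C3 and to C5. C3 keeps its cyano group and its hydrogen, and C4 and C6 each keep their hydrogen. C3, C4 and C6 are the three stereocentres of the product, each with its configuration drawn. The transition state of this step has the endo shape.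

A bond's progress is the share made of its change in Wiberg bond order from end to end of the path; the energies, electronic, in the gas phase, at B3LYP-D3(BJ)/def2-SVP, count from the complex of the two partners. This step's barrier is 1.5 kcal/mol and its reaction energy -80.4 kcal/mol. The saddle point in numbers: C3-C6 2.63 Å (bond order 0.16) and C5-C4 2.47 Å (bond order 0.21). There the two forming bonds have come 15% of their way on the mean; in its class, 258 steps computed alike, the median is 27% and eight of ten lie between 20% and 30%: this step lies under the lower end of that span. Cut in two at their median reaction energy, -43.0 kcal/mol, these steps stand so: the more downhill half has its saddle points at a median of 26%, the other half at 27%: within a point of each other: in this class the two halves do not part; this step is of the more downhill half. Beside two other classes computed alike, from the most downhill on, each with its median reaction energy and the median of how far the bonds have come at its saddle points: this step's class, 258 steps: -43.0 kcal/mol, 27%; a transfer of two hydrogens from an amine borane to a carbonyl group, 97 steps: -15.3 kcal/mol, 38%; a 1,3-shift of a silyl group from nitrogen to oxygen, 46 steps: +9.2 kcal/mol, 51%. On a next step of this step's class allow for 7 points to either side of the class's median: eight of ten or more of its steps lie within that.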